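`C[C:1](=O)[O:8]/[CH:4]=[CH:2]\[C:5](c1ccccn1)=[O:6]>>C[C:1](=O)[O:6]/[C:5](c1ccccn1)=[CH:2]\[CH:4]=[O:8]`

`CC(=O)c1ccc([C:5](/[CH:2]=[CH:4]\[O:8][C:1](C)=O)=[O:6])cc1>>CC(=O)c1ccc(/[C:5](=[CH:2]/[CH:4]=[O:8])[O:6][C:1](C)=O)cc1`

The pair shown is made of two reactions of a single class: each time, from left to right as drawn, a 1,5-shift of an acyl group between the two oxygens of an enol ester of a 1,3-dicarbonyl compound.

Both reactions involve the same six labelled atoms: C1, O8, C4, C2, C5 and O6. On the left-hand side of the 2-pyridyl member and of the 4-acetylphenyl member, the acetyl carbon C1 is bonded to O8, the oxygen on the alkene carbon C4, and O6 is the ketone oxygen on C5. On the right-hand side of each, C1 is bonded to O6, now an ester oxygen on the alkene carbon C5, and O8 is the aldehyde oxygen on C4. The new bond is O6-C1, and O8-C1 is lost. Between the two sides, C5-C2 and C4-O8 each rise to a double bond, while O6-C5 and C2-C4 each drop to a single bond. The one group that differs is the substituent on C5: a 2-pyridyl ring in the 2-pyridyl member, a 4-acetylphenyl ring in the 4-acetylphenyl member. On both sides of both reactions it stands directly on C5, an atom whose bonds to O6 and C2 change, and it is next to O6, the atom that carries C1 on the right-hand side. In the 2-pyridyl member the ring nitrogen is bonded to the ring carbon attached to C5. In the 4-acetylphenyl member the ring's acetyl group stands opposite that ring carbon, further off from C5, and it is a second acetyl group, apart from the one on C1.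

Both reaction energies are defined alike: the difference between the reactant and the product, each at its lowest located minimum, with the left-hand side subtracted; what is compared throughout is the electronic reaction energy at B3LYP-D3(BJ)/def2-SVP; which member has the lower, that is the more negative, reaction energy is said only for differences above 1.0 kcal/mol; the same structures, those optimised in the gas phase, are used in both media. The reaction energies in the gas phase are 2.0 kcal/mol (the 2-pyridyl member) and 1.1 kcal/mol (the 4-acetylphenyl member): too close to call, the difference being 0.9 kcal/mol. The 2-pyridyl member has a reaction energy of 2.3 kcal/mol in a conductor-like polarizable continuum model of toluene, the 4-acetylphenyl member one of 1.2 kcal/mol; the two differ by 1.1 kcal/mol, with the 4-acetylphenyl member the lower. Run the 4-acetylphenyl member's reaction forwards and the 2-pyridyl member's backwards, on paper: the energy of that exchange is the 4-acetylphenyl member's reaction energy less the 2-pyridyl member's. The 2-pyridyl member's reaction energy shifts by +0.3 kcal/mol between the gas phase and the conductor-like model of toluene; the 4-acetylphenyl member's shifts by +0.1 kcal/mol; the difference was -0.9 kcal/mol and becomes -1.1 kcal/mol: a change of 0.2 kcal/mol. From 222 reactions of this class 292 pairs were formed and counted: the median shift of a reaction energy is 0.1 kcal/mol in size, the median change of a difference 0.2 kcal/mol; eight in ten differences change by 0.4 kcal/mol or less; a lower member can be named in the gas phase in 76 pairs: in the conductor-like model of toluene the same member is lower in 63, the other in none, and the call is too close in 13; this pair is one of the pairs counted for the class. On a further pair from this class, the difference in the gas phase serves as the estimate in the conductor-like model of toluene, to within 0.4 kcal/mol eight times out of ten; of the 76 ranked pairs the ranking survives in 63; in this class one reaction energy alone shifts no more than a difference changes: 0.1 kcal/mol against 0.2 kcal/mol in the median; whether the continuum model is right in itself, these counts do not say. This pair: a change of 0.2 kcal/mol in the difference, within the 0.4 kcal/mol that covers eight pairs in ten; and a ranking is possible in the conductor-like model of toluene (the 4-acetylphenyl member lower) but not in the gas phase.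

How often such an estimate holds was counted on some computed cases of the class; for further cases it may hold less often.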